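Two paths lead from the same pair of molecules, `COC(=O)[C:2](S(C)(=O)=O)=[N+:9]=[N-:3]` and `N#CC[C:7]#[CH:4]`, and they differ in which end of one joins which end of the other. In `COC(=O)[C:2](=[N+:9]=[N-:3])S(C)(=O)=O`, C2 carries the ester group and the methylsulfonyl group, and it is joined through N9 to the terminal nitrogen N3. As drawn, N9 bears the positive formal charge and N3 the negative one. In `[CH:4]#[C:7]CC#N`, C4 bears a hydrogen and C7 bears the cyanomethyl group, whose cyano group stands apart from the reacting atoms behind a methylene carbon. The three atoms C2, N9 and N3 and the two alkyne carbons must close a ring of five atoms, and two bonds form in each case.

On the substituted carbon at nitrogen path, shown in `COC(=O)[C:2](S(C)(=O)=O)=[N+:9]=[N-:3].N#CC[C:7]#[CH:4]>>COC(=O)[C@@:2]1(S(C)(=O)=O)[N:9]=[N:3][C:7](CC#N)=[CH:4]1`, C2-C4 forms and N3-C7 forms. The ring of `COC(=O)[C@:2]1(S(C)(=O)=O)[CH:4]=[C:7](CC#N)[N:3]=[N:9]1` runs C2, N9, N3, C7, C4. On the substituted carbon at carbon path, shown in `COC(=O)[C:2](S(C)(=O)=O)=[N+:9]=[N-:3].N#CC[C:7]#[CH:4]>>COC(=O)[C@@:2]1(S(C)(=O)=O)[N:9]=[N:3][CH:4]=[C:7]1CC#N`, C2-C7 forms and N3-C4 forms. The ring of `COC(=O)[C@@:2]1(S(C)(=O)=O)[N:9]=[N:3][CH:4]=[C:7]1CC#N` runs C2, N9, N3, C4, C7. On both paths C2-N9 drops to a single bond and C4-C7 drops to a double bond. In each product C2 is a ring atom that keeps its ester and methylsulfonyl groups, and the two products are isomers.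

The fork leaves open questions. How far have the new bonds come at each transition state, and how evenly? Which pairing of atoms comes with the lower barrier, and by how much?

For the new bonds, bond orders are Wiberg bond orders in the IAO basis, at B3LYP-D3(BJ)/def2-SVP. Take the substituted carbon at nitrogen path, where the reacting atoms form a ring of five atoms at the transition state. C2-C4 stands at 30% of its change in bond order at the transition state of the substituted carbon at nitrogen path, and N3-C7 stands at 25% of its change in bond order. The two forming bonds have made 28% of their change in bond order on average, with a synchronicity of 0.90 at the transition state of the substituted carbon at nitrogen path.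

The substituted carbon at carbon path also passes through a ring of five reacting atoms. C2-C7 stands at 29% of its change in bond order at the transition state of the substituted carbon at carbon path, and N3-C4 stands at 30% of its change in bond order. The two forming bonds have made 30% of their change in bond order on average, with a synchronicity of 0.98 at the transition state of the substituted carbon at carbon path.

The heights of the two saddle points come next. Energies are given in electronic energy at ωB97M-V/def2-TZVP//B3LYP-D3(BJ)/def2-SVP in the gas phase, unless something else is named, and a barrier is counted from the separated molecules. In the calculation, from the substituted carbon at nitrogen path to the substituted carbon at carbon path the barrier in electronic energy above the separated molecules at ωB97M-V/def2-TZVP//B3LYP-D3(BJ)/def2-SVP in the gas phase goes down by 2.4 kcal/mol, from 20.2 kcal/mol to 17.8 kcal/mol. Of the two routes, the substituted carbon at carbon path is favoured over the substituted carbon at nitrogen path, of the paths computed.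

What sets the two transition states apart? Does the overall progress of the new bonds differ? Computed side by side, the mean share of their change in bond order that the two forming bonds have made at the transition state of the substituted carbon at nitrogen path, 28%, and that at the transition state of the substituted carbon at carbon path, 30%, are about the same. And the balance between the two new bonds on each path? Here the synchronicity at the transition state of the substituted carbon at carbon path, 0.98, is larger than that at the transition state of the substituted carbon at nitrogen path, 0.90. Within the substituted carbon at carbon path, N3-C4 and C2-C7 are about equally far along at the transition state of the substituted carbon at carbon path. Where do the saddle points lie between the starting molecules and the ring? In the calculation, the transition state is early in both paths.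

The two isomeric rings remain to be compared. For these products, the reaction energy in electronic energy between the separate, relaxed molecules of the two sides at ωB97M-V/def2-TZVP//B3LYP-D3(BJ)/def2-SVP in the gas phase on the substituted carbon at nitrogen path, -50.5 kcal/mol, and that on the substituted carbon at carbon path, -50.6 kcal/mol, are about the same. For the two saddle points once more, the barrier in electronic energy above the separated molecules at B3LYP-D3(BJ)/def2-SVP in the gas phase on the substituted carbon at nitrogen path, 14.3 kcal/mol, is higher than that on the substituted carbon at carbon path, 9.6 kcal/mol.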